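Which bonds change in the step `CC(C)/[CH:3]=[S+:9]/[O-:1].C/[CH:6]=[CH:4]/OC(F)(F)F>>CC(C)[C@@H:3]1[S:9][O:1][C@@H:6](C)[C@@H:4]1OC(F)(F)F`, and how high is its barrier?

An isopropyl group sits on C3, which carries one hydrogen and is double-bonded to S9. S9 bears a formal plus charge and is joined to O1, which bears a formal minus charge. In the other partner a methyl group sits on C6 and a trifluoromethoxy group sits on C4, bound through its oxygen, and each of these two carbons carries one hydrogen. C4-C6 is a double bond, and the methyl and trifluoromethoxy groups stand trans across it as drawn. So one partner offers a chain of three atoms, C3, S9 and O1, with a carbon at one end and an oxygen at the other, and the other partner offers two carbons.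

The product links these ends. C3 is now bonded to C4, the carbon with the trifluoromethoxy group, and O1 to C6, the carbon with the methyl group. Two bonds form, C3-C4 and O1-C6. C3-S9 drops to a single bond, and C4-C6 drops to a single bond. S9-O1 is drawn single on both sides of the arrow, and the product as drawn has no formal charges. Going round the product from C3, the atoms are S9, O1, C6 and C4, and C4 is bonded back to C3, so the drawn product is a five-membered ring. Its three carbons carry the isopropyl, methyl and trifluoromethoxy groups, and S9 carries no group.

At the saddle point the reacting atoms form a ring of five atoms, and the shape is exo. Endo and exo go by the alkene's methyl group here, and not by its ether group.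

Each number in a solvent rests on single points at the gas-phase geometries, in electronic energy at B3LYP-D3(BJ)/def2-SVP, and is set against the gas phase; the barrier is counted from the complex of the two partners; up to 0.5 kcal/mol counts as about the same. For this step the calculation gives a barrier of 16.7 kcal/mol in the gas phase. In acetonitrile the conductor-like model raises the barrier by 0.4 kcal/mol and SMD lowers it by 0.2 kcal/mol: both count as about the same as in the gas phase. In toluene the conductor-like model raises the barrier by 0.2 kcal/mol and SMD lowers it by 0.1 kcal/mol: both count as about the same as in the gas phase. Acetonitrile and toluene leave the barrier about where the other does, 0.2 kcal/mol apart, both in the conductor-like model. The charges are IAO charges. The labelled atoms are C3, S9 and O1 of the one partner and C4 and C6 of the other; at them C3-C4 and O1-C6 form, C3-S9 and C4-C6 drop to a single bond, and S9-O1 stands single as drawn on both sides. Signs aside, the labelled atoms bear 0.52 e less charge at the transition state than at the reactant end of the path. In every 100 steps computed alike whose labelled atoms bear over 0.10 e less charge, signs aside, at the transition state, acetonitrile in the conductor-like model lowers the barrier in 31, raises it in 34 and leaves it about the same in 35: this step belongs to the 35 with about the same barrier; in SMD acetonitrile leaves this step's barrier about the same. A basis as small as def2-SVP describes oxidised sulfur poorly. B3LYP-D3(BJ)/def2-SVP puts this step's gas-phase barrier too low: on the same geometries ωB97M-V/def2-TZVP gives 24.4 kcal/mol.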